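`C=CC[N+:7](=[CH2:8])[O-:6].C1CC1[CH:3]=[CH2:9]>>C=CC[N:7]1[CH2:8][C@H:3](C2CC2)[CH2:9][O:6]1`

`C=CC[N+:7](=[CH2:8])[O-:6].COC[CH:3]=[CH2:9]>>C=CC[N:7]1[CH2:8][C@@H:3](COC)[CH2:9][O:6]1`

As drawn, from left to right, either reaction is a 1,3-dipolar cycloaddition of a nitrone to an alkene.

The single change: the cyclopropyl member carries a cyclopropyl group on C3, and the methoxymethyl member carries a methoxymethyl group on that same atom. The nitrone `C=CC[N+:7](=[CH2:8])[O-:6]` is the same molecule in both. Its N7 bears the formal positive charge, is double-bonded to C8, is single-bonded to the formally negative O6, and carries an allyl group, whose double bond stays untouched in both drawings. The alkene is `[CH2:9]=[CH:3]C1CC1` in the cyclopropyl member and `[CH2:9]=[CH:3]COC` in the methoxymethyl member; in each, C3 is the substituted carbon and C9 the terminal methylene carbon. Two bonds form, C8-C3 and O6-C9. No bond breaks as drawn. C8-N7 drops to a single bond, and so does C3-C9. The varied group sits directly on C3, an atom that gains a bond, and its own bonds stay as drawn: the three-membered ring of the cyclopropyl group stays closed, and the ether oxygen of the methoxymethyl group stays one carbon away from C3. The products are `C=CC[N:7]1[CH2:8][C@H:3](C2CC2)[CH2:9][O:6]1` and `C=CC[N:7]1[CH2:8][C@@H:3](COC)[CH2:9][O:6]1`. Each has a ring of five atoms, running N7, C8, C3, C9, O6 and back to N7, with the allyl group on N7 and the varied group on C3.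

The numbers compared are electronic energies in the gas phase; each structure is the one optimised at B3LYP-D3(BJ)/def2-SVP, whatever the level of its energy; no lower barrier is named where the two lie within 1.0 kcal/mol; both members' barriers are counted from the separated molecules.

The cyclopropyl member's barrier stands at 17.9 kcal/mol and the methoxymethyl member's at 15.0 kcal/mol at B3LYP/def2-SVP: the methoxymethyl member has the lower barrier, by 2.9 kcal/mol.

For the cyclopropyl member the barrier at B3LYP-D3(BJ)/def2-SVP is 9.1 kcal/mol, for the methoxymethyl member it is 5.3 kcal/mol; between the two lies a gap of 3.8 kcal/mol, the methoxymethyl member being the lower.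

Between B3LYP/def2-SVP and B3LYP-D3(BJ)/def2-SVP the two barriers move by -8.8 kcal/mol (the cyclopropyl member) and -9.7 kcal/mol (the methoxymethyl member); the methoxymethyl member's barrier less the cyclopropyl member's makes a gap of -2.9 kcal/mol before the change and of -3.8 kcal/mol after, a move of 0.9 kcal/mol.

Over 161 counted pairs, made of 208 reactions of this class, a gap moves by 0.6 kcal/mol in the median where a barrier moves by 8.5 kcal/mol (sizes alone), and by 1.1 kcal/mol or less in eight pairs of ten; of the 95 pairs whose gap is called at B3LYP/def2-SVP, the order at B3LYP-D3(BJ)/def2-SVP is the same in 84, the reverse in none and too close to call in 11; the count takes in this pair too.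

With a further pair of the class in view, the gap at B3LYP/def2-SVP carries over to B3LYP-D3(BJ)/def2-SVP as it is, within 1.1 kcal/mol in eight cases of ten; a single barrier is another matter: its median move, 8.5 kcal/mol, is at least twice the gap's, 0.6 kcal/mol; the 1.1 kcal/mol comes from the spread of the gaps' moves and says nothing of the error of either level.

For this pair the gap's move is 0.9 kcal/mol: within the 1.1 kcal/mol that covers eight cases of ten; the order of the two holds, with the methoxymethyl member the lower at B3LYP/def2-SVP as at B3LYP-D3(BJ)/def2-SVP.

How often such an estimate holds was counted on some computed cases of the class; for further cases it may hold less often.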